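`Cl[C:1]#[N+:8][N-:6]c1ccccc1.O=[N+]([O-])[CH:9]=[CH2:5]`

Two bonds have to be made here: C1-C5 forms and N6-C9 forms. No bond breaks outright. The partners are `Cl[C:1]#[N+:8][N-:6]c1ccccc1`, which carries chlorine on C1 and a phenyl ring on N6, and `O=[N+]([O-])[CH:9]=[CH2:5]`, where the nitro group stands on C9 and C5 is the plain methylene end. In the drawn structures C5-C9 drops to a single bond and C1-N8 drops from a triple to a double bond. The product `O=[N+]([O-])[C@@H:9]1[N:6](c2ccccc2)[N:8]=[C:1](Cl)[CH2:5]1` is a five-membered ring that holds both nitrogens, with the nitro-bearing carbon next to the nitrogen that carries the phenyl ring.

So much can be read from the drawings. How high is the saddle point between these two molecules and that ring? And does the answer stay put when the kind of energy is changed, or does one saddle point give several numbers?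

A convention comes before any number: barriers are counted from the separated molecules; unless something else is named they are given in electronic energy, in the gas phase, at ωB97M-V/def2-TZVP//B3LYP-D3(BJ)/def2-SVP. In that convention the calculation finds a barrier in electronic energy above the separated molecules at ωB97M-V/def2-TZVP//B3LYP-D3(BJ)/def2-SVP in the gas phase that comes to -3.5 kcal/mol.

What happens on adding the vibrations at rest? Here going from electronic energy to electronic energy with zero-point energy at B3LYP-D3(BJ)/def2-SVP in the gas phase moves the barrier, counted from the separated molecules, by 0.9 kcal/mol, which counts as about the same. The result is a barrier in electronic energy with zero-point energy above the separated molecules at ωB97M-V/def2-TZVP//B3LYP-D3(BJ)/def2-SVP in the gas phase that comes to -2.6 kcal/mol.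

The next stop is the thermal correction, and going from electronic energy to enthalpy at B3LYP-D3(BJ)/def2-SVP in the gas phase moves the barrier, counted from the separated molecules, by 0.6 kcal/mol, which counts as about the same. The computed value is a barrier in enthalpy above the separated molecules at ωB97M-V/def2-TZVP//B3LYP-D3(BJ)/def2-SVP in the gas phase that comes to -2.9 kcal/mol.

Then the free energy, the quantity a rate depends on. At this stage going from electronic energy to free energy (harmonic, 1 atm) at B3LYP-D3(BJ)/def2-SVP in the gas phase raises the barrier, counted from the separated molecules, by 13.6 kcal/mol. The saddle point now stands at a barrier in free energy (harmonic, 1 atm) above the separated molecules at ωB97M-V/def2-TZVP//B3LYP-D3(BJ)/def2-SVP in the gas phase that comes to 10.1 kcal/mol.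

The standard state is a further choice. For the same harmonic treatment the model returns a barrier in free energy (harmonic, 1 M) above the separated molecules at ωB97M-V/def2-TZVP//B3LYP-D3(BJ)/def2-SVP in the gas phase that comes to 8.2 kcal/mol.

What remains is the handling of the softest vibrations. In the treatment after Grimme the entropy of every vibration is placed between that of a harmonic oscillator and that of a free rotor, closer to the rotor the softer the vibration is, while zero-point energy and enthalpy stay harmonic. With it, going from electronic energy to free energy (low modes after Grimme, 1 atm) at B3LYP-D3(BJ)/def2-SVP in the gas phase raises the barrier, counted from the separated molecules, by 14.5 kcal/mol. At the solution-like standard state this treatment yields a barrier in free energy (low modes after Grimme, 1 M) above the separated molecules at ωB97M-V/def2-TZVP//B3LYP-D3(BJ)/def2-SVP in the gas phase that comes to 9.1 kcal/mol. At the gas standard state the same saddle point comes out with a barrier in free energy (low modes after Grimme, 1 atm) above the separated molecules at ωB97M-V/def2-TZVP//B3LYP-D3(BJ)/def2-SVP in the gas phase that comes to 11.0 kcal/mol.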